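A: The forecaster had the structures, the bonds that change, the level and the medium in front of it. It had no number of the calculation. The step as drawn is `N(CCn1c2n[c:3](cc(c2ccc1=O)C)[Cl:4])(C)C.C[S-:1]>>O=c1ccc2c(n[c:3](cc2C)[S:1]C)n1CCN(C)C.[Cl-:4]`.

B: So the sulfur S1 of the methanethiolate forms a bond to C3, and C3-Cl4 breaks?

A: Yes. The drawing shows an attack by an anionic nucleophile at a halogen-bearing aromatic carbon.

B: What did the forecaster make of the ring?

A: The forecaster reasoned that the ring nitrogen next to C3 could take up negative charge on addition. It reasoned that the carbonyl group of the fused ring should add further electron withdrawal. The forecaster judged chloride a good leaving group. The forecaster thought a thiolate too weakly basic to form a deep addition intermediate. One displacement was therefore expected, with the entering and leaving atoms both partly bonded at the saddle point.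

B: What did that mean for the two changing bonds?

A: The forecaster expected addition to be substantially advanced at the transition state. C3-S1 should stand not far above its final length, and C3-Cl4 should be clearly stretched.

B: And the height of the barrier?

A: The forecaster argued that the lost aromatic character of one ring and a delocalised sulfur anion (a mistake, since the charge of methanethiolate is localised on its sulfur) should push the barrier up. Activation by the ring nitrogen should hold it down, and having nothing to shed in the gas phase should do the same.

B: Now the calculation. What kind of numbers do we have?

A: The neural network potential OrbMol v2 yielded the energies and structures. Throughout, the measure is gas-phase free energy (1 atm, 298 K, low modes treated after Grimme), from the complex of the two partners.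

B: How high is the saddle point?

A: The computation returns a barrier of 9.2 kcal/mol. The blind guess of 15.0 kcal/mol for the barrier ended up 5.8 kcal/mol too high. The start is one located arrangement of the partners, in one conformer, which need not be the lowest.

B: And the two sides of the step?

A: For those we have a reaction energy that comes to -30.2 kcal/mol between the path's two minima, with the products still together as one complex.

B: What do the changing bonds look like at the transition state?

A: The charges and the Wiberg bond orders are from GFN2-xTB. The optimised structure has a bond order of 0.22 for C3-S1 at the saddle and a bond order of 0.94 for C3-Cl4.

B: And the lengths, taking the new bond to sulfur on its own?

A: The computed geometries have a C3-S1 length of 1.77 Å at the product end of the path and C3-S1 measuring 2.72 Å at the saddle. The forecast of 2.15 Å for C3-S1 came out 0.57 Å too short.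

B: Then the bond to chlorine.

A: Here we find C3-Cl4 of length 1.74 Å at the reactant end and C3-Cl4 measuring 1.76 Å in the transition state. The forecast of 2.10 Å for C3-Cl4 was 0.34 Å too long. The potential was built to copy ωB97M-V/def2-TZVPD. The energy of the saddle point was lowered by three tenths of a kcal/mol, a shift fitted to DFT on similar steps.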